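What did the forecaster have in front of it? It had the structures, the bonds that change, the level of theory, the medium and the question asked, and it saw no number of the calculation. You start from the same place, so look at the step as drawn: `C[c:5]1[n:1][n:8][cH:7][n:10][n:6]1.CO/[CH:2]=[CH:4]/C#N>>CO[C@H:2]1[C@:5]2(C)[N:1]=[N:8][C@@H:7]([N:10]=[N:6]2)[C@@H:4]1C#N`.

As drawn, from left to right, this step is a Diels-Alder reaction of an azine with an alkene.

Partner A is `C[c:5]1[n:1][n:8][cH:7][n:10][n:6]1`, which bears N1, C5, N6, C7, N8 and N10, and partner B is `CO/[CH:2]=[CH:4]/C#N`, which bears C2 and C4.

Read the labels with care. Partner A is a ring of six atoms, four of them nitrogen. C5 carries the methyl group and C7 carries a hydrogen. In partner B, C2 carries the methoxy group and C4 carries the cyano group. Two new bonds form, C5-C2 and C7-C4. In the drawn product, C2-C4 drops to a single bond, while N1-N8 and N6-N10 rise to double bonds.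

What would you make of that with no computer at hand? The forecaster reasoned that partner A would take up electrons from partner B. It argued that the methoxy group on C2 would push density onto C4, and that the cyano group would pull some of it back. It expected C4 to be the most nucleophilic alkene carbon. The forecaster reasoned that C4 would reach for C7, the hydrogen-bearing carbon best able to receive density. C2 would then have to pair with C5. The forecaster concluded that C7-C4 should be fairly short and that C5-C2 should be distinctly longer.

And the barrier? The forecaster reasoned that the cyano group would weaken the nucleophilicity of the alkene. It thought that the single methyl group would leave partner A only moderately activated. From these two points the forecaster inferred a figure for the barrier above the complex of the partners. It judged that the forming bonds would stay far longer than final single bonds, and that the transition state would be central overall.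

Now to the calculation. What follows is free energy (harmonic, 1 M) at ωB97M-V/def2-TZVP on geometries from B3LYP-D3(BJ)/def2-SVP in the gas phase, with each barrier counted from the complex of the two partners, wherever nothing else is named.

Which pair of frontier orbitals stands closer? The gap from the HOMO of partner B to the LUMO of partner A at B3LYP-D3(BJ)/def2-SVP, 4.0 eV, is smaller than the gap from the HOMO of partner A to the LUMO of partner B at B3LYP-D3(BJ)/def2-SVP, 5.5 eV.

How high is the climb? Measured from the separated molecules, the calculation offers a barrier that comes to 18.2 kcal/mol above the separated molecules, in electronic energy at B3LYP-D3(BJ)/def2-SVP in the gas phase. What goes into that figure? The 24.2 kcal/mol of electronic energy to distort partner A, the 16.5 kcal/mol of electronic energy to distort partner B and the electronic interaction energy of -22.5 kcal/mol between them add up to the barrier of 18.2 kcal/mol in electronic energy above the separated molecules at B3LYP-D3(BJ)/def2-SVP in the gas phase.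

Now take the step itself, where you meet a barrier that comes to 32.6 kcal/mol above the complex of the two partners, in free energy (harmonic, 1 M) at ωB97M-V/def2-TZVP//B3LYP-D3(BJ)/def2-SVP in the gas phase. The blind forecast of 23.0 kcal/mol for the barrier in free energy (harmonic, 1 M) above the complex of the two partners at ωB97M-V/def2-TZVP//B3LYP-D3(BJ)/def2-SVP in the gas phase was 9.6 kcal/mol too low.

And the balance of the whole step? Here the calculation has a reaction energy of 0.8 kcal/mol between the minima at the two ends of the path, in free energy (harmonic, 1 M) at ωB97M-V/def2-TZVP//B3LYP-D3(BJ)/def2-SVP in the gas phase.

Next, the geometry of the saddle point. The optimised structure has C5-C2 measuring 2.22 Å at the transition state. The forecast of 2.45 Å for C5-C2 was 0.23 Å too long. Beside it stands C7-C4 measuring 1.97 Å. The forecast of 2.15 Å for C7-C4 was 0.18 Å too long.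

One note on terms before the last question: the charges are IAO charges and the bond orders are of Wiberg's kind, in the IAO basis, at B3LYP-D3(BJ)/def2-SVP. How far have the two new bonds come? At the saddle point you find a C5-C2 bond order of 0.32 at the transition state and a C7-C4 bond order of 0.49. C5-C2 has made 36% of its change in bond order, and C7-C4 has made 52% of its change in bond order. On average the two forming bonds stand at 44% of their change in bond order.

So where on the path does the saddle point stand? The blind forecast that the transition state would be central holds: the saddle point is central.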